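Seeing `C([N:9]1C(C)(c2oc3c(c2CC1)ccc(c3)S(c1cc(OC)ccc1)(=O)=O)C)CC[CH2:5][Br:7]>>c1cc(cc(S(c2ccc3c(c2)oc2c3CC[N+:9]3(C2(C)C)CCC[CH2:5]3)(=O)=O)c1)OC.[Br-:7]`, the forecaster thought of charge: two neutral centres should become a cation and an anion.

The change drawn is a ring closure in which an amine displaces bromide from its own chain. In the reactant N9 carries a chain of four carbons that ends in C5, and C5 carries Br7. N9-C5 forms and C5-Br7 breaks. In the product N9 bears a formal positive charge, and bromide stands apart as the anion.

What should help the closure? The forecaster reasoned that the tether would hold N9 close to C5. Bromide should be a good leaving group, and the sulfone framework could stabilise developing charge somewhat.

What should oppose it? The gem-dimethyl carbon beside N9 should hinder the nitrogen, and the nearby furan-type ring should make it slightly less basic. The forecaster judged that these effects would raise the barrier and push the transition state later. From this balance the forecaster inferred one figure for the barrier.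

What should the two changing bonds look like at the transition state? The forecaster expected the carbon-bromine bond to be strongly stretched. It expected the forming bond to be fairly short because charge separation would demand a late transition state.

Now the calculation. Structures and energies come from OrbMol v2 (a neural network potential). The measure is gas-phase electronic energy, from the path's first minimum, except where stated.

How high does the barrier lie? For this ring closure the calculation finds a 28.4 kcal/mol barrier. The blind forecast of 23.0 kcal/mol for the barrier lies 5.4 kcal/mol under the calculated value. One initial conformer lies behind the barrier.

What does the step as a whole come to? The two sides stand apart by a 4.0 kcal/mol reaction energy, from start to end of the path, the products staying together as an ion pair.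

How far have the two bonds changed at the transition state? GFN2-xTB supplied the bond orders, of Wiberg's kind. The computed structure has N9-C5 with a bond order of 0.37 in the transition state, beside C5-Br7 with a bond order of 0.50.

How long is the bond that breaks? The optimised reactant has C5-Br7 at 1.95 Å at the path's reactant end, and the saddle point shows C5-Br7 measuring 2.56 Å in the transition state. The forecast of 2.55 Å for C5-Br7 is 0.01 Å shorter than the calculated value.

And the bond that forms? The calculation sets N9-C5 at 1.54 Å at the end of the path beside N9-C5 at 1.99 Å at the transition state. The guess of 2.05 Å for N9-C5 is 0.06 Å longer than the calculated value. The potential imitates ωB97M-V in def2-TZVPD. The uphill reaction energy belongs to the gas phase. A polar solvent stabilises the ammonium and bromide ions, and there such a ring closure runs downhill.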